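The bonds to be made in `C[C:2]#[N+:1][S-:5].CC(C)N(C)[C:7]#[N:3]>>CC(C)N(C)[c:7]1[s:5][n:1][c:2](C)[n:3]1` are C2-N3 and S5-C7, and the drawn structures mark no bond as broken outright. As drawn, from left to right, this step is a 1,3-dipolar cycloaddition of a nitrile sulfide to a nitrile. The two reactants are the nitrile sulfide `C[C:2]#[N+:1][S-:5]` and the nitrile `CC(C)N(C)[C:7]#[N:3]`, and the product is `CC(C)N(C)[c:7]1[s:5][n:1][c:2](C)[n:3]1`.

The drawings settle the connectivity, and that is the whole of what this account takes from them. In the nitrile sulfide, C2 is joined by a triple bond to N1, and N1 in turn carries the terminal sulfur S5. As drawn, N1 bears a formal positive charge and S5 a formal negative charge. C2 carries a methyl group as its one substituent, while S5 carries no substituent at all. The reacting atoms of this partner are thus the two ends of a chain of three heavy atoms, C2 at one end and S5 at the other, with N1 between them.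

In the nitrile, C7 is joined by a triple bond to the terminal nitrogen N3, which bears no substituent. C7 carries an amino nitrogen, and that nitrogen in turn bears a methyl group and an isopropyl group. The reacting atoms of this partner are the two atoms of the triple bond.

C2 joins N3, and S5 joins C7, both in the same step. C2-N1 and N3-C7 remain as links between their atoms: each is drawn as a triple bond in its reactant and stands as a ring bond in the product. The sulfur-nitrogen link of the nitrile sulfide also passes into the product.

The product holds a five-membered ring of one sulfur, two nitrogens and two carbons, and it carries no formal charges. Around that ring, the methyl group remains on C2, which stands between N1 and N3. The amino group remains on C7, which stands between S5 and N3.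

How far a bond has come means the share that it has made of its change in Wiberg bond order between the path's two ends; energies are electronic, at B3LYP-D3(BJ)/def2-SVP, in the gas phase, counted from the complex of the two partners. This step's barrier is 14.7 kcal/mol and its reaction energy -48.0 kcal/mol. At the saddle point C2-N3 measures 2.07 Å (bond order 0.27) and S5-C7 measures 2.81 Å (bond order 0.19). At the saddle point the two forming bonds have come 20% of their way on the mean; its class, 55 steps computed alike, has a median of 20%, with eight of ten from 17% to 22%: this step lies inside that span. Halved at the median of their reaction energies, -51.7 kcal/mol, these steps show a median of 18% at the saddle points of the more downhill half and of 21% in the other half: in this class the bonds have come less far at the saddle points of the more downhill steps; this step is of the less downhill half. Its class beside two others computed alike, in the order of their median reaction energies; each gives that median and the median of how far the bonds have come at the saddle points: this step's own class, 55 steps: -51.7 kcal/mol, 20%; 49 steps of the kind a 1,3-dipolar cycloaddition of a diazo compound to a thiocarbonyl group: -23.1 kcal/mol, 31%; 385 steps of the kind an azide-tetrazole ring closure: +0.9 kcal/mol, 36%. In this step's class the bonds have come within 3 points of the class's median in eight of ten or more of the steps: so much to allow for on a next step of the class; less far the more downhill that next step is. At the more reliable ωB97M-V/def2-TZVP the median reaction energy for the azide-tetrazole ring closure would be about -5 kcal/mol in place of +0.9 kcal/mol, so over half of the steps counted for it are downhill, not uphill.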